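`C[CH:3]=[N+:2]=[N-:7].COC[C:4]#[C:9]C`

In both reactions the alkyne `CC#CCOC` meets a diazo compound that has one hydrogen on its carbon C3. The methyl member is drawn as `C[CH:3]=[N+:2]=[N-:7].COC[C:4]#[C:9]C>>COC[C:4]1=[C:9](C)[C@H:3](C)[N:2]=[N:7]1`, and the acetyl member as `CC(=O)[CH:3]=[N+:2]=[N-:7].COC[C:4]#[C:9]C>>COC[C:4]1=[C:9](C)[C@H:3](C(C)=O)[N:2]=[N:7]1`. In each, C3-C9 and N7-C4 form, and the product holds a ring of five atoms: C3, N2, N7, C4 and C9. C4 carries the methoxymethyl group and C9 a methyl group in both reactions.

The one change is the group on C3: a methyl group in `C[CH:3]=[N+:2]=[N-:7]`, an acetyl group in `CC(=O)[CH:3]=[N+:2]=[N-:7]`. This group sits directly on C3, an atom of the new bond C3-C9. What does the exchange do to the barrier? How is charge placed on the reacting atoms at the transition state, how evenly do the two new bonds grow, and where does the step end?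

The setting, unless another is named: electronic energy, ωB97M-V/def2-TZVP//B3LYP-D3(BJ)/def2-SVP, the gas phase, with a barrier measured from the separated molecules. In the calculation, from the acetyl member to the methyl member the barrier in electronic energy above the separated molecules at ωB97M-V/def2-TZVP//B3LYP-D3(BJ)/def2-SVP in the gas phase goes down by 3.3 kcal/mol, from 18.5 kcal/mol to 15.2 kcal/mol.

At the transition state the reacting atoms form a ring of five atoms in each member. In the acetyl member the carbonyl group on C3 is s-trans, with its oxygen on the side of its bond to C3 away from the double bond C3-N2. Bond orders are Wiberg bond orders in the IAO basis and charges are IAO charges, at B3LYP-D3(BJ)/def2-SVP.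

The bond to ask about to begin with is C3-C9, which contains the atom bearing the varied group. At this end of the bond, the charge on C3 at the transition state of the methyl member, -0.13 e, is more positive than that at the transition state of the acetyl member, -0.17 e. At the alkyne end, the charge on C9 at the transition state of the methyl member, -0.08 e, is more negative than that at the transition state of the acetyl member, -0.05 e. Turning to N7-C4, the charge on N7 at the transition state of the acetyl member, -0.07 e, is more positive than that at the transition state of the methyl member, -0.11 e. Across the pair, the two members are about the same in the mean share of their change in bond order that the two forming bonds have made and the charge on C4, all at the transition state.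

How evenly do the bonds change? The synchronicity at the transition state of the methyl member, 0.85, is smaller than that at the transition state of the acetyl member, 0.96. And where on the path does this point lie? In the calculation, the transition state is early in both members.

Where does the step end? The reaction energy in electronic energy between the separate, relaxed molecules of the two sides at ωB97M-V/def2-TZVP//B3LYP-D3(BJ)/def2-SVP in the gas phase for the methyl member, -58.9 kcal/mol, is lower than that for the acetyl member, -49.5 kcal/mol.

The geometries come with their own barriers, and the barrier in electronic energy above the separated molecules at B3LYP-D3(BJ)/def2-SVP in the gas phase for the acetyl member, 14.5 kcal/mol, is higher than that for the methyl member, 12.1 kcal/mol.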